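Let us put `N[C:4](=O)[CH2:9][C:3](O)=[O:6]` on the board and read what sits where. One methylene carbon, C9, carries two carbonyl groups. On one side is the amide carbon C4 with its amino group and its carbonyl oxygen. On the other side is the acid carbon C3 with a carbonyl oxygen and a hydroxyl group. Every reacting atom in what we discuss today belongs to one of these two groups or is the methylene carbon between them.

The same molecule forks in two ways. In channel 2, written `N[C:4](=O)[CH2:9][C:3](O)=[O:6]>>N[C:4](=O)[O:6][C:3](O)=[CH2:9]`, the bond C9-C4 breaks and the bond C4-O6 forms. The carbamoyl group sits on carbon in the reactant and on the acid's carbonyl oxygen in the product `[CH2:9]=[C:3](O)[O:6][C:4](N)=O`. As drawn, C9-C3 rises to a double bond and C3-O6 drops to a single bond. In channel 1, written `N[C:4](C[C:3](=O)[OH:7])=[O:2]>>N[C:4]1([OH:7])C[C:3](=O)[O:2]1`, we use the labels of that drawing: the hydroxyl oxygen is O7 and the amide oxygen is O2. There C3-O7 breaks, C4-O7 forms and C3-O2 forms, and C4-O2 drops to a single bond. The product `NC1(O)CC(=O)O1` is a ring of four atoms. In each channel the reacting atoms at the saddle point make a ring of four atoms as well.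

What would one say from the drawings alone? A forecaster who saw only the structures expected both barriers to be high, with no acid, base or solvent to help. The forecaster reasoned that the single methylene spacer would keep the two carbonyl groups close in channel 1, and that the carbon-oxygen bonds could change together in a comfortable four-centre array. It thought the amino group on C4 should steady positive character there as O7 comes in. For channel 2 the forecaster pictured a tight three-centre shift with poor overlap, and it thought that C9 would take on carbanion-like character, mistakenly seeing nothing beside it to help, when in fact the neighbouring acid carbonyl can stabilise such a charge as in an enolate. The forecaster expected that channel 1 would come out below channel 2 by a clear gap.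

Now we need energies, and a convention for them: what follows is electronic energy at B3LYP-D3/TZVP in the gas phase wherever nothing else is named, with each barrier counted from the reactant as the data set optimised it on its own. The energies are the RGD1 data set's own, at B3LYP-D3/TZVP; the set assigned each saddle point to its reaction with a trained classifier and reports no path followed from any of them at a DFT level; bond orders and charges are ours, at B3LYP-D3(BJ)/def2-SVP on the data set's geometries. On which of the two barriers stands below the other: the blind forecast that channel 1 would have the lower barrier does not hold: the barrier in electronic energy at B3LYP-D3/TZVP in the gas phase (above the reactant as the data set optimised it on its own) on channel 2, 70.9 kcal/mol, is lower than that on channel 1, 80.6 kcal/mol. On the size of the gap: the blind forecast of 18.0 kcal/mol for the gap by which channel 1 would lie below the other, both barriers taken in electronic energy at B3LYP-D3/TZVP in the gas phase (above the reactant as the data set optimised it on its own), came out 27.7 kcal/mol too large. For the two barriers side by side the calculation gives that the barrier in electronic energy at B3LYP-D3/TZVP in the gas phase (above the reactant as the data set optimised it on its own) of channel 2 lies 9.7 kcal/mol below that of channel 1. No winner is named among these channels: the data set holds further channels from this reactant that are not told here. On the product sides, the calculation gives that the reaction energy in electronic energy at B3LYP-D3/TZVP in the gas phase (between the molecules of the two sides, each as the data set optimised it on its own) on channel 1, 33.3 kcal/mol, is higher than that on channel 2, 24.2 kcal/mol.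

Next we ask what the two saddle points look like from the inside, and for that we fix our terms: by bond order is meant the Wiberg bond order in the IAO basis, by charge the IAO charge, at B3LYP-D3(BJ)/def2-SVP on the data set's geometries. As to position, the transition state is central in both channels. In channel 2, on average the two forming and breaking bonds stand at 56% of their change in bond order at the transition state of channel 2, and C9-C4 is further along than C4-O6 at the transition state of channel 2. In channel 1, on average the three forming and breaking bonds stand at 52% of their change in bond order at the transition state of channel 1, and at the transition state of channel 1, C3-O2 is less advanced than C3-O7. On how evenly the bonds share the change, the synchronicity at the transition state of channel 1, 0.80, and that at the transition state of channel 2, 0.77, are about the same.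

Then the charges. Around the migrating group the calculation finds a charge of -0.52 e on C9 at the transition state of channel 2 and a charge of -0.47 e on O6. For the exchange of oxygens it finds a charge of -0.65 e on O7 at the transition state of channel 1, a charge of -0.53 e on O2 and a charge of 0.55 e on C3. The atom that both drawings share as a reacting centre is the amide carbon, and there the charge on C4 at the transition state of channel 1, 0.48 e, is more negative than that at the transition state of channel 2, 0.55 e. How does the charge on that carbon go with the barrier in this pair?

In this pair the lower barrier in electronic energy at B3LYP-D3/TZVP in the gas phase goes with the more positive charge on C4 at the transition state.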